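Which bonds have to be made in `[CH:3]#[N+:8][O-:7].C[C:2](C)=[CH2:4]>>C[C:2]1(C)[O:7][N:8]=[CH:3][CH2:4]1`? Read the labels: C3-C4 and O7-C2 are the two new bonds, and the drawing breaks no bond outright. The step drawn here, read from left to right, is a 1,3-dipolar cycloaddition of a nitrile oxide to an alkene. What do you have on the left? One partner, `[CH:3]#[N+:8][O-:7]`, is the nitrile oxide: C3 carries one hydrogen and a triple bond to N8, N8 carries the positive charge, and O7, bonded to N8, carries the negative one. The other partner, `[CH2:4]=[C:2](C)C`, is an alkene with a double bond between C4 and C2: C4 is a methylene end with two hydrogens, and C2 carries two methyl groups. And on the right? `C[C:2]1(C)[CH2:4][CH:3]=[N:8][O:7]1` is one neutral five-membered ring, running C2, O7, N8, C3, C4 and back to C2. What of the multiple bonds? C4-C2 drops to a single bond, and C3-N8, triple on the left, is double on the right. One set of geometries, optimised at B3LYP-D3(BJ)/def2-SVP, serves both levels; electronic energies in the gas phase are used throughout; a reaction energy is the difference between the separate, relaxed molecules of the two sides. This step's reaction energy is -48.3 kcal/mol at M06-2X/def2-TZVP and -51.3 kcal/mol at ωB97M-V/def2-TZVP; the shift is -3.0 kcal/mol. For this class (1,539 counted steps), the shift has a median of -4.3 kcal/mol, eight of ten from -5.1 kcal/mol to -3.3 kcal/mol; this step, one of those counted, lies over that span. With a further step of this class in hand, the class's rule gives that step's reaction energy at ωB97M-V/def2-TZVP as the one at M06-2X/def2-TZVP less 4.3 kcal/mol; 1.0 kcal/mol is the margin (how far that span reaches from its median); the margin is on the shift between the two levels alone, not on how accurate either level is. This step by the rule: -48.3 kcal/mol less 4.3 kcal/mol comes to -52.6 kcal/mol; at ωB97M-V/def2-TZVP the calculation gives -51.3 kcal/mol; the two values lie 1.3 kcal/mol apart, outside the margin.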